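I start with what is drawn. The reactant is `Cc1[nH]oc(=O)c1C`, with labels `C[c:8]1[c:3](C)[nH][o:7][c:1]1=[O:9]`. It is a ring of five atoms. C3 bears a methyl group and is joined to the ring nitrogen, which carries a hydrogen. C8 bears the other methyl group and sits between C3 and C1. C1 is the carbonyl carbon, with O9 outside the ring and O7 inside it. O7 is joined to the nitrogen as well.

Now the product, `C[C:8]([C@:3]1(C)N[O:7]1)=[C:1]=[O:9]`. O7 is still on the nitrogen, but its other partner has changed. I commit to the bookkeeping. C1-O7 breaks. C3-O7 forms. That opens the ring of five atoms and closes a ring of three atoms from C3, the nitrogen and O7. C3-C8 drops to a single bond. C1-C8 rises to a double bond. What remains on C8 is a ketene unit, C8 to C1 to O9, next to a methyl group. C3 now carries four single bonds and is a stereocentre.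

At the saddle point the reacting atoms form a ring of four atoms: O7, C1, C8 and C3. O7 moves from one end of the three-carbon chain to the other.

How high is the climb for this move? And how much does the number shift when the level is changed while the structures stay as they were optimised? I fix the convention before any number: energies are given in electronic energy at B3LYP-D3(BJ)/def2-SVP in the gas phase, unless something else is named, and a barrier is counted from the minimum at the reactant end of the path.

I take the geometry's own level to begin with. The calculation gives an 80.2 kcal/mol barrier in electronic energy above the minimum at the reactant end of the path at B3LYP-D3(BJ)/def2-SVP in the gas phase. For the other end of the path it gives a 52.5 kcal/mol reaction energy in electronic energy between the minima at the two ends of the path at B3LYP-D3(BJ)/def2-SVP in the gas phase.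

Next I take away the dispersion term. The calculation then gives an 80.0 kcal/mol barrier in electronic energy above the minimum at the reactant end of the path at B3LYP/def2-SVP//B3LYP-D3(BJ)/def2-SVP in the gas phase. The product end comes with a 52.3 kcal/mol reaction energy in electronic energy between the minima at the two ends of the path at B3LYP/def2-SVP//B3LYP-D3(BJ)/def2-SVP in the gas phase. As for the term itself, at B3LYP-D3(BJ)/def2-SVP, in electronic energy, the D3(BJ) dispersion term moves the barrier, counted from the minimum at the reactant end of the path, by 0.2 kcal/mol, which counts as about the same.

Then the third level. Here the calculation gives a 78.8 kcal/mol barrier in electronic energy above the minimum at the reactant end of the path at ωB97M-V/def2-TZVP//B3LYP-D3(BJ)/def2-SVP in the gas phase. The product end comes with a 48.0 kcal/mol reaction energy in electronic energy between the minima at the two ends of the path at ωB97M-V/def2-TZVP//B3LYP-D3(BJ)/def2-SVP in the gas phase. For the barrier, set against B3LYP-D3(BJ)/def2-SVP, ωB97M-V/def2-TZVP//B3LYP-D3(BJ)/def2-SVP lowers the barrier, counted from the minimum at the reactant end of the path, by 1.4 kcal/mol, both in electronic energy in the gas phase.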